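The cyclobutyl member: `C/C(C1CCC1)=[C:6]1\[CH2:2][C:4](=O)[O:9]1>>CC(C1CCC1)=[C:6]=[CH2:2].O=[C:4]=[O:9]`

The 2-pyridyl member: `C/C(c1ccccn1)=[C:6]1\[CH2:2][C:4](=O)[O:9]1>>CC(c1ccccn1)=[C:6]=[CH2:2].O=[C:4]=[O:9]`

The two reactions drawn here belong to one class: read from left to right, each is a loss of carbon dioxide from a 4-alkylidene beta-lactone to an allene.

Same in both: a four-membered lactone ring with an exocyclic carbon-carbon double bond, and that outer alkene carbon carries a methyl group. Ring atoms: C6, the alkene carbon of the ring; C2, a methylene; C4, the carbonyl carbon; O9, the ring oxygen, which closes back onto C6. Two ring bonds break, C2-C4 and O9-C6, and no bond forms between atoms that were apart. C2-C6 rises to a double bond, and C6 keeps its double bond to the outer alkene carbon. C4-O9 rises to a double bond. The one change sits on the outer alkene carbon, beside the methyl: the cyclobutyl member has a saturated four-carbon ring there, the 2-pyridyl member a six-membered ring holding one nitrogen, joined through the carbon next to that nitrogen. That outer carbon is bonded to C6, so the changed group stands one atom removed from C6 and on no atom that gains or loses a bond. Products: the allene, with C6 at its centre and C2 as the methylene end, and carbon dioxide, built from C4, O9 and the carbonyl oxygen.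

Two barriers that lie 1.0 kcal/mol or less apart count as too close to call; for either member a barrier is the height above the reactant at its lowest located minimum; the geometries come from the gas phase for both media; all barriers here are electronic energies from one level, B3LYP-D3(BJ)/def2-SVP.

The cyclobutyl member's barrier stands at 45.0 kcal/mol and the 2-pyridyl member's at 47.8 kcal/mol in the gas phase; between the two lies a gap of 2.8 kcal/mol, the cyclobutyl member being the lower.

In a conductor-like polarizable continuum model of acetonitrile, the cyclobutyl member has a barrier of 41.4 kcal/mol and the 2-pyridyl member one of 45.4 kcal/mol; the gap is 4.0 kcal/mol, and the lower barrier is the cyclobutyl member's.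

Between the gas phase and the conductor-like model of acetonitrile the two barriers move by -3.6 kcal/mol (the cyclobutyl member) and -2.4 kcal/mol (the 2-pyridyl member); with its sign, as the 2-pyridyl member's barrier less the cyclobutyl member's, the gap reads +2.8 kcal/mol and then +4.0 kcal/mol: a move of 1.2 kcal/mol.

Among 48 counted pairs that 48 reactions of the class form, a gap moves by 1.3 kcal/mol in the median where a barrier moves by 2.4 kcal/mol (sizes alone), and by 2.5 kcal/mol or less in eight pairs of ten; the order that is called in the gas phase, in 35 pairs, stands in the conductor-like model of acetonitrile in 31, is turned round in 1 and is too close to call in 3; the count holds this pair too.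

For a further pair of this class, the gap in the conductor-like model of acetonitrile is estimated as the gap in the gas phase, plus or minus 2.5 kcal/mol in eight cases of ten; against a gap's 1.3 kcal/mol, a barrier's own median move is 2.4 kcal/mol: more, but not twice as much; the 2.5 kcal/mol comes from the spread of the gaps' moves and holds nothing of the error of the continuum model.

Here the gap moves by 1.2 kcal/mol and so lies within the 2.5 kcal/mol that eight of ten keep; the pair's order holds: the cyclobutyl member has the lower barrier in the gas phase and in the conductor-like model of acetonitrile.

How often such an estimate holds was counted on some computed cases of the class; for further cases it may hold less often.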